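Let us write the step on the board and read it slowly: `COC(OC)[C:8]#[N+:1][S-:6].C[C:9]#[C:7]C=O>>COC(OC)[c:8]1[n:1][s:6][c:7](C=O)[c:9]1C`. On the left, C8 carries a carbon with two methoxy groups on it, and that same C8 is joined by a triple bond to N1. N1 holds the formal plus charge, and S6, bonded to N1, holds the formal minus charge. In the other molecule, C9 carries a methyl group, C7 carries the formyl group, and a triple bond joins C9 to C7.

The drawing on the right of the arrow holds a five-membered ring. Its atoms run C8, N1, S6, C7, C9. Two bonds form, C8-C9 and S6-C7. C8-N1 and C9-C7 are drawn triple on the left and stand as ring bonds on the right. The methyl group stays on C9, the formyl group stays on C7, and the carbon with the two methoxy groups stays on C8. In the ring, S6 now has C7 and its formyl group as a neighbour, and C9 with its methyl group stands next to C8.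

As drawn, from left to right, this step is a 1,3-dipolar cycloaddition of a nitrile sulfide to an alkyne.

We have several things to settle with the path in front of us: where the saddle point lies, what the barrier comes to, and how the two new bonds share the work. Two conventions go in the corner of the board. The level is B3LYP-D3(BJ)/def2-SVP in the gas phase and the energies are given in electronic energy, unless something else is named; a barrier is counted from the complex of the two partners. The charges are IAO charges and the bond orders are of Wiberg's kind, in the IAO basis.

Going from the reactant end, we look at C8-C9 and S6-C7 in the calculation: 2% into the stretch of the path in which the bonds change, the electronic energy at B3LYP-D3(BJ)/def2-SVP in the gas phase stands at 12.1 kcal/mol above the complex of the two partners; C8-C9 is 2.78 Å long (bond order 0.05), S6-C7 is 2.86 Å long (0.08).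

Where does the transition state lie? The transition state lies at 25% of the stretch of the path in which the bonds change, and judged by how far the bond changes have come, the transition state is early.

And what does the barrier come to? The calculation gives a barrier in electronic energy above the complex of the two partners at B3LYP-D3(BJ)/def2-SVP in the gas phase that comes to 14.7 kcal/mol. Beside that stands a barrier in electronic energy above the complex of the two partners at ωB97M-V/def2-TZVP//B3LYP-D3(BJ)/def2-SVP in the gas phase that comes to 17.2 kcal/mol.

Do C8-C9 and S6-C7 change together or one after the other? S6-C7 and C8-C9 are about equally far along at the transition state, and along the path the bonds change in one stage.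

At what point of the stretch is each new bond half changed? C8-C9 is half changed at 54% of the stretch of the path in which the bonds change, and S6-C7 is half changed at 53% of that stretch.

Then the atoms to watch are again C8, C9, S6 and C7: 98% into the stretch of the path in which the bonds change, the electronic energy at B3LYP-D3(BJ)/def2-SVP in the gas phase stands at 58.2 kcal/mol below the complex of the two partners; C8-C9 is 1.51 Å long (bond order 1.16), S6-C7 is 1.88 Å long (1.06).

At 98% of that stretch the path is not yet at its end: the energy there lies 14.8 kcal/mol above the minimum at the product end of the path. The calculation finds a -73.0 kcal/mol reaction energy in electronic energy between the minima at the two ends of the path at B3LYP-D3(BJ)/def2-SVP in the gas phase.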